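How much does the barrier of this step depend on the level of theory?

Begin with the ring of atoms in which the bonds change, and read it off the reaction as drawn: `CO[C:1]([CH:7]=[CH2:2])=[CH2:8].FC(F)[CH:4]=[O:5]>>CO[C:1]1=[CH:7][CH2:2][O:5][C@@H:4](C(F)F)[CH2:8]1`. At the saddle point the reacting atoms form a ring of six atoms, running C1, C7, C2, O5, C4, C8 and back to C1. The methoxy group stands on C1 and the difluoromethyl group on C4. Two bonds form: C8-C4 and C2-O5. C1-C7 rises to a double bond. C8-C1 drops to a single bond, C7-C2 drops to a single bond, and C4-O5 drops to a single bond. As drawn, from left to right, this step is a hetero-Diels-Alder reaction of a diene with a heterodienophile. With the difluoromethyl group as the reference group, the transition state is endo.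

Now to your question. The saddle point and the minima on both sides were optimised at B3LYP-D3(BJ)/def2-SVP in gas phase, and every other level is a single point on those geometries. How far does each of the other levels shift the barrier, and which way? What does each level give for the whole step? One convention comes ahead of the answers: unless the sentence names something else, read every energy as electronic energy at B3LYP-D3(BJ)/def2-SVP in the gas phase and every barrier as measured from the separated molecules.

Take the shifts one level at a time, keeping the basis set of the reference for the opening case. Here, with B3LYP-D3(BJ)/def2-SVP as the reference, B3LYP/def2-SVP//B3LYP-D3(BJ)/def2-SVP gives a barrier, counted from the separated molecules, that is 7.1 kcal/mol higher, in electronic energy in the gas phase. What does a change of basis set do? With B3LYP-D3(BJ)/def2-SVP as the reference, B3LYP-D3(BJ)/def2-TZVP//B3LYP-D3(BJ)/def2-SVP gives a barrier, counted from the separated molecules, that is 4.7 kcal/mol higher, in electronic energy in the gas phase. And a change of functional on the opening basis set? With B3LYP-D3(BJ)/def2-SVP as the reference, ωB97X-D/def2-SVP//B3LYP-D3(BJ)/def2-SVP gives a barrier, counted from the separated molecules, that is 2.9 kcal/mol higher, in electronic energy in the gas phase.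

Now the barriers themselves, in that order of levels. The reference stands at a barrier of 9.1 kcal/mol at B3LYP-D3(BJ)/def2-SVP in the gas phase, in electronic energy, above the separated molecules. The opening single point gives a barrier of 16.2 kcal/mol at B3LYP/def2-SVP//B3LYP-D3(BJ)/def2-SVP in the gas phase, in electronic energy, above the separated molecules. The second single point yields a barrier of 13.8 kcal/mol at B3LYP-D3(BJ)/def2-TZVP//B3LYP-D3(BJ)/def2-SVP in the gas phase, in electronic energy, above the separated molecules. The third brings a barrier of 12.0 kcal/mol at ωB97X-D/def2-SVP//B3LYP-D3(BJ)/def2-SVP in the gas phase, in electronic energy, above the separated molecules.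

The same levels also speak to the whole step, from the separated molecules to `COC1=CCO[C@@H](C(F)F)C1`. The reference yields a -34.9 kcal/mol reaction energy at B3LYP-D3(BJ)/def2-SVP in the gas phase, in electronic energy, between the separate, relaxed molecules of the two sides. The opening single point gives a -29.5 kcal/mol reaction energy at B3LYP/def2-SVP//B3LYP-D3(BJ)/def2-SVP in the gas phase, in electronic energy, between the separate, relaxed molecules of the two sides. The second has a -27.1 kcal/mol reaction energy at B3LYP-D3(BJ)/def2-TZVP//B3LYP-D3(BJ)/def2-SVP in the gas phase, in electronic energy, between the separate, relaxed molecules of the two sides. The third brings a -40.4 kcal/mol reaction energy at ωB97X-D/def2-SVP//B3LYP-D3(BJ)/def2-SVP in the gas phase, in electronic energy, between the separate, relaxed molecules of the two sides. Outside that comparison, ωB97M-V/def2-TZVP, which benchmarks usually find more accurate, gives this step a barrier of 15.7 kcal/mol and a reaction energy of -34.4 kcal/mol on the same geometries.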